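The drawing of this step, `O=c1o[cH:1][cH:8][c:2](C(F)(F)F)[cH:9]1.CC(=O)[C:7]#[CH:3]>>CC(=O)[C:7]1=[CH:3][C@@H:9]2C(=O)O[C@H:1]1[CH:8]=[C:2]2C(F)(F)F`, puts a trifluoromethyl group on C2 of the ring and an acetyl group on C7 of the alkyne. The step drawn here, read from left to right, is a Diels-Alder reaction of a 2-pyrone with an alkyne.

The pyrone `O=c1[cH:9][c:2](C(F)(F)F)[cH:8][cH:1]o1` is a six-membered ring of five carbons and one oxygen, and that ring oxygen is bonded to the lactone carbonyl carbon. C1 carries a hydrogen and is bonded to the ring oxygen. C8 also carries a hydrogen and lies between C1 and C2. C9 carries a hydrogen as well and is bonded to C2 on one side and to the carbonyl carbon on the other. C1 and C9 therefore stand opposite each other across the ring. The alkyne `[CH:3]#[C:7]C(C)=O` is terminal: C3 carries a hydrogen, and C7 is bonded to the carbonyl carbon of the acetyl group.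

Two bonds form. C9-C3 joins the ring carbon beside the lactone carbonyl to the terminal alkyne carbon, and C1-C7 joins the ring carbon beside the ring oxygen to the alkyne carbon that bears the acetyl group. In the ring, C9-C2 and C8-C1 each drop to a single bond, and C2-C8 rises to a double bond. C3-C7, a triple bond in the alkyne, is a double bond in the product.

The product `CC(=O)[C:7]1=[CH:3][C@@H:9]2C(=O)O[C@H:1]1[CH:8]=[C:2]2C(F)(F)F` is a bicyclic lactone. Its new all-carbon six-membered ring runs through C1, C7, C3, C9, C2 and C8, and the lactone link from C9 through the carbonyl carbon and the oxygen to C1 bridges that ring. C1 and C9 are the bridgeheads, each still bearing its hydrogen; the acetyl group sits on the new ring at C7 and the trifluoromethyl group at C2.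

Both barriers are electronic energies in the gas phase, counted from the separated molecules, on geometries from B3LYP-D3(BJ)/def2-SVP. 23.0 kcal/mol at B3LYP/def2-SVP, 13.8 kcal/mol at B3LYP-D3(BJ)/def2-SVP: this step's barrier moves by -9.2 kcal/mol between the two. The 77 steps of its class computed alike show -10.0 kcal/mol in the median for that change, eight of ten between -11.0 kcal/mol and -8.9 kcal/mol: this step lies inside that span. Add the class's median to a barrier at B3LYP/def2-SVP: in eight of ten or more of these steps the sum lay within 1.1 kcal/mol of the barrier at B3LYP-D3(BJ)/def2-SVP; on a next step of the class allow for as much. On this step itself 23.0 kcal/mol with the median added gives 13.0 kcal/mol, 0.8 kcal/mol from the 13.8 kcal/mol at B3LYP-D3(BJ)/def2-SVP: within that allowance; taken as it is, the barrier at B3LYP/def2-SVP misses that at B3LYP-D3(BJ)/def2-SVP by 9.2 kcal/mol; this step is one of the 77 steps counted.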